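The bonds that change are read from this step: `[Au+:2]<-1(<-[C:4]2N(C(C)C)C=CN2C(C)C)<-[C:3](#[C:5]1c1c([NH2:1])nc(nc1)-c1ccc(c(c1)C#N)OCc1ccccc1)C>>[Au:2](<-[C:4]1N(C=CN1C(C)C)C(C)C)[C:5]1c2cnc(-c3cc(c(OCc4ccccc4)cc3)C#N)nc2[NH2+:1][C:3]=1C`. In the drawing C3-N1 forms, and Au2-C3 breaks. The step is the closure of a five-membered ring by a neighbouring heteroatom on a gold-bound alkyne. An arrow marks a ligand atom that lends electrons to the metal, and neighbouring carbons with arrows are held side-on as one unit. The source of both energies and geometries is OrbMol v2, a neural network potential. At the start Au2 holds a diisopropyl imidazolylidene carbene. Au2 is also held side-on by the C3-C5 triple bond, with a methyl group on C3 and a pyrimidine ring on C5. N1 is an amino nitrogen on the ring carbon next to the one bonded to C5, and the pyrimidine also carries an aryl ring with cyano and benzyloxy groups. The whole is a cation with one charge, treated without a counterion. The other steps of the cycle were not computed. At the end, N1, C3, C5 and the pyrimidine carbons joining C5 to N1 close a new ring fused to the pyrimidine, and Au2 remains on C5.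

The forecaster was given the drawing, the kind of step, the method and a note on the starting form, and no number. The forecaster took the carbene for a strong donor that left the cationic gold a somewhat softer activator, yet still able to draw enough density from the alkyne to make C3 electrophilic. It judged that the isopropyl groups lay away from the reacting face and added little strain, with attack coming opposite the metal. It rated N1 a poor nucleophile, its lone pair being spread into an electron-deficient pyrimidine that the cyano-bearing aryl group drained further. Attack, it reasoned, had to pyramidalise that nitrogen and lose this conjugation, leaving an ammonium with no base to take a proton and nothing in the gas phase to ease the localised charge, and so it took the step to be uphill and the saddle late. It added a geometric penalty, as the nearly linear alkyne had to bend strongly for N1 to reach the remote C3. The methyl on C3 it counted as a help to developing positive charge there and to slippage of the metal toward C5, at the price of slight hindrance. On these grounds it looked for a fairly advanced bond between C3 and N1 at the saddle, with the gold well slipped toward C5.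

What does the calculation find for the climb? OrbMol v2 approximates ωB97M-V/def2-TZVPD; a small network trained at this level on similar steps corrected its electronic energies. The electronic energies hold no zero-point energy. Numbers mean gas-phase electronic energy, measured from the starting minimum, where nothing else is named. The calculation gives an activation barrier of 19.7 kcal/mol in electronic energy. The barrier belongs to a single initial conformer. The guess of 22.0 kcal/mol for the barrier in electronic energy was 2.3 kcal/mol too high. The same step carries a free energy barrier of 21.9 kcal/mol at 298 K and one atmosphere (low modes after Grimme). The correction enters the electronic energy only, and the thermal terms are the potential's own. The end lies at -0.2 kcal/mol in electronic energy against the start, which counts as level. In free energy at 298 K the end lies at 5.3 kcal/mol against the start.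

The geometry comes next, starting with the alkyne and the metal. At the outset C5-C3 is 1.23 Å, at the top 1.27 Å, at the finish 1.34 Å. The angle Au2-C5-C3 is 75° at the outset, 109° at the top and 127° at the finish. Au2-C5 goes from 2.22 Å through 2.08 Å at the top to 2.05 Å. At the top the angle C4-Au2-C5 is 177°, at the finish 180°. C3-N1 is 2.24 Å at the top and 1.52 Å at the finish. For C3-N1 in the transition state the guess came to 1.95 Å, 0.29 Å too short. Au2-C3 passes from 2.24 Å at the outset to 2.76 Å at the top and to 3.05 Å at the finish. For Au2-C3 at the saddle point the guess was 2.75 Å, 0.01 Å too short.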